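`O=[C:8]=[CH:5]F.CC(C)(C)OC[CH:9]=[O:2]>>CC(C)(C)OC[C@H:9]1[C@@H:5](F)[C:8](=O)[O:2]1`

`O=[C:8]=[CH:5]Br.CC(C)(C)OC[CH:9]=[O:2]>>CC(C)(C)OC[C@@H:9]1[C@H:5](Br)[C:8](=O)[O:2]1`

The two reactions drawn here belong to one class: read from left to right, each is a [2+2] cycloaddition of a ketene with a carbonyl compound to a beta-lactone.

The fluoro member and the bromo member share one aldehyde partner and one set of bond changes. The aldehyde carries a methylene group on its carbonyl carbon C9, and that methylene bears a tert-butoxy group through an ether oxygen. The other partner is a ketene: C8 stands between the ketene oxygen and C5, and C5 bears one hydrogen and a halogen. In both members, C5-C9 forms and C8-O2 forms. C5-C8 drops to a single bond, and C9-O2 drops to a single bond; each of these atom pairs stays joined, so no bond breaks outright. The one group that is changed is the halogen: a fluorine atom in the fluoro member, a bromine atom in the bromo member. It sits directly on C5, an atom that gains a bond. Each product is a beta-lactone, a four-membered ring of three carbons and one oxygen. In the drawn products, the halogen stands on C5, next to C8, which keeps its ketene oxygen as a carbonyl oxygen, and C9 carries the methylene group with its tert-butoxy group.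

The kind of energy and the level stay the same throughout: electronic energy, at B3LYP-D3(BJ)/def2-SVP; no lower barrier is named where the two lie within 1.0 kcal/mol; for either member a barrier is the height above the separated molecules; the geometries come from the gas phase for both media.

The barriers in the gas phase are 6.6 kcal/mol for the fluoro member and 13.6 kcal/mol for the bromo member: the fluoro member has the lower one, by 7.0 kcal/mol.

In a conductor-like polarizable continuum model of toluene one finds a barrier of 7.6 kcal/mol for the fluoro member and of 14.3 kcal/mol for the bromo member, a gap of 6.7 kcal/mol with the fluoro member as the lower.

The barriers move by +1.0 kcal/mol for the fluoro member and by +0.7 kcal/mol for the bromo member between the gas phase and the conductor-like model of toluene: the gap (the bromo member's barrier less the fluoro member's) goes from +7.0 kcal/mol to +6.7 kcal/mol and so moves by 0.3 kcal/mol.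

With 458 pairs of 356 reactions of this class counted, the same change of medium moves a barrier by 0.5 kcal/mol in the median and a pair's gap by 0.3 kcal/mol, sizes without sign; eight of ten gaps move by 0.7 kcal/mol or less; counted over the 335 pairs whose gap is called in the gas phase: the same order in the conductor-like model of toluene in 318, the other order in none, too close to call in 17; this pair is among those counted.

For a further pair of this class, carry the gap over from the gas phase to the conductor-like model of toluene unchanged and allow 0.7 kcal/mol, which covers eight cases of ten; a barrier by itself moves by 0.5 kcal/mol in the median, more than a gap (0.3 kcal/mol) but less than twice as far; how true the continuum model is lies outside these numbers.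

For this pair the gap's move is 0.3 kcal/mol: within the 0.7 kcal/mol of eight in ten; and the order stands: the lower barrier is the fluoro member's in the gas phase and in the conductor-like model of toluene.

How often such an estimate holds was counted on some computed cases of the class; for further cases it may hold less often.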